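Bonds to make and break, read off the labels: `N[C:6]1=[N:9]C[C:3](=O)[CH2:5]N1>>N[C@:6]1([N:9]2C[C:3]2=O)N[CH2:5]1`. In this step, as in every member of its class, a carbon-carbon bond forms, a carbon-nitrogen bond forms, a carbon-carbon bond breaks and a carbon-nitrogen double bond becomes a single bond; the members are steps that start from one molecule, all from a public data set and recomputed here. For the class it counts which bonds change and which of them share an atom, nothing else in the molecule; no member has more than 10 non-hydrogen atoms.

By label: C5-C6 forms, C3-N9 forms, C5-C3 breaks, and C6-N9 drops to a single bond. The reactant is one six-membered ring: C6, N9, a methylene carbon, C3, C5, and a nitrogen bearing one hydrogen, which is bonded to C6. C6 carries an amino group outside the ring, a single bond to the ring nitrogen and the double bond to N9. N9 bears no hydrogen. C3 is a ketone carbon, sitting between the unlabelled methylene carbon and C5. C5 is a methylene carbon, bonded to C3 and to the ring nitrogen that bears hydrogen. At the saddle point the reacting atoms C3, C5, C6 and N9 form a ring of four atoms.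

The product has two three-membered rings, joined by the single bond between C6 and N9. One ring holds C6, C5 and the nitrogen bearing hydrogen; the other holds N9, the methylene carbon and C3. C3 is now a carbonyl carbon bonded to N9, N9 has three single bonds, and C6 is a stereocentre with four different neighbours: the amino nitrogen, the ring nitrogen, C5 and N9.

In this class one molecule passes through the saddle point; its barriers here are measured from the minimum at the reactant end of the path, at B3LYP-D3(BJ)/def2-SVP, gas phase, on that level's own geometries and harmonic frequencies. The zero-point energy is the vibrational energy left at absolute zero; the saddle point's share less the starting point's is added to the electronic barrier. For this step the calculation gives 98.8 kcal/mol in electronic energy and 95.7 kcal/mol with zero-point energy: its correction is -3.1 kcal/mol. The class is counted over 99 steps: their median correction is -2.4 kcal/mol, and four in five of them fall between -3.3 kcal/mol and -1.5 kcal/mol; the step told here lies inside that range. With only the electronic barrier of a further step in hand: take off 2.4 kcal/mol, keep 0.9 kcal/mol as margin; at least four of five counted steps lay inside. 98.8 kcal/mol less 2.4 kcal/mol leaves 96.4 kcal/mol; computed: 95.7 kcal/mol; the gap, 0.7 kcal/mol, lies inside the margin.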